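In `C[C:8](=[CH2:9])[C:7](F)=[CH2:3].COC[CH:4]=[O:2]>>COC[C@H:4]1[CH2:3][C:7](F)=[C:8](C)[CH2:9][O:2]1`, a fluorine atom stands on C7 and a methyl group on C8, the two inner carbons of the diene, and a methoxymethyl group stands on C4, the aldehyde carbon of the other molecule. As drawn, from left to right, this step is a hetero-Diels-Alder reaction of a diene with a heterodienophile. The diene has two methylene ends, C3 and C9, with C3 doubly bonded to C7 and C9 doubly bonded to C8. The heterodienophile reacts through its C4-O2 double bond, and C4 carries one hydrogen beside the methoxymethyl group. Two bonds form: C3-C4 forms between one methylene end and the aldehyde carbon, and C9-O2 forms between the other methylene end and the aldehyde oxygen. C4-O2, C3-C7 and C8-C9 each drop to a single bond, and C7-C8 rises to a double bond. The product `COC[C@H:4]1[CH2:3][C:7](F)=[C:8](C)[CH2:9][O:2]1` has a new six-membered ring with one oxygen atom in it. Its C4 is a stereocentre bearing hydrogen and the methoxymethyl group, and its new double bond carries the fluorine and the methyl group. B3LYP-D3(BJ)/def2-SVP, gas phase, for energies, geometries and harmonic frequencies alike; in this class two molecules meet at the saddle point, and both barriers count from the separated molecules. The transition state computed for this step is the exo one; the endo one lies lower in energy. At absolute zero the vibrations still hold energy, the zero-point energy; its change up to the saddle point corrects the electronic barrier. This step's barrier: 19.3 kcal/mol in electronic energy, 20.9 kcal/mol with zero-point energy; the correction is +1.6 kcal/mol. Four in five of 630 counted steps of the class show a correction from +1.4 kcal/mol to +2.5 kcal/mol, median +2.0 kcal/mol; this step's correction lies inside that range. The rule to carry over: electronic barrier plus 2.0 kcal/mol gives the barrier with zero-point energy, within 0.6 kcal/mol for at least four in five counted steps. The rule's answer for this step is 21.3 kcal/mol, the calculated barrier 20.9 kcal/mol; they part by 0.4 kcal/mol: inside the margin.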